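What happens to the barrier when a nitro group goes onto the end of the diene that adds to this aldehyde?

Let us start with the drawings. The hydrogen member joins `[CH2:6]=[CH:1][CH:4]=[CH2:9]` to `[O:3]=[CH:2]C1CC1`, and the nitro member joins `[CH2:6]=[CH:1]/[CH:4]=[CH:9]/[N+](=O)[O-]` to the same aldehyde. In the aldehyde, C2 is the carbonyl carbon, it carries a cyclopropyl ring, and O3 is its oxygen. The diene ends in C6, a methylene end in both members, and in C9. C6-C2 and C9-O3 are the two bonds that form, closing a six-membered ring with one oxygen in it. C6-C1, C4-C9 and C2-O3 each drop to a single bond, and C1-C4 rises to a double bond. The one change sits on C9: a hydrogen in one member, a nitro group in the other. The group therefore stands directly on an atom that gains a bond, and in the nitro member's product C9 carries both O3 and the nitro group.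

What would one expect from that? The forecaster reasoned that electron density would flow from the diene toward the carbonyl carbon. It expected positive character to collect at C9. A hydrogen on C9 would do nothing to this picture. The forecaster argued that a nitro group there would pull down the diene's donor orbital and destabilize that positive charge. The forecaster expected the hydrogen member to have the lower barrier, and it guessed a clear gap up to the nitro member.

Barriers are counted from the separated molecules; unless something else is named they are given in electronic energy, in the gas phase, at ωB97M-V/def2-TZVP//B3LYP-D3(BJ)/def2-SVP. The blind forecast that the hydrogen member would have the lower barrier holds: the barrier in electronic energy above the separated molecules at ωB97M-V/def2-TZVP//B3LYP-D3(BJ)/def2-SVP in the gas phase for the hydrogen member, 29.0 kcal/mol, is lower than that for the nitro member, 30.7 kcal/mol. As to the size of the difference, the blind forecast of 5.0 kcal/mol for the gap by which the hydrogen member would lie below the other, both barriers taken in electronic energy above the separated molecules at ωB97M-V/def2-TZVP//B3LYP-D3(BJ)/def2-SVP in the gas phase, came out 3.3 kcal/mol too large. The barrier in electronic energy above the separated molecules at ωB97M-V/def2-TZVP//B3LYP-D3(BJ)/def2-SVP in the gas phase of the nitro member lies 1.7 kcal/mol above that of the hydrogen member.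

Now to each transition state. The group stands on C9. The next bond to ask about is C9-O3. The hydrogen member has C9-O3 at 2.00 Å at the transition state of the hydrogen member, and the nitro member has C9-O3 at 1.97 Å at the transition state of the nitro member. The other forming bond, at the aldehyde carbon, is C6-C2. There, C6-C2 at the transition state of the nitro member, 2.01 Å, is shorter than that bond at the transition state of the hydrogen member, 2.05 Å.

Next comes the question of how far each bond has come. The bond orders are of Wiberg's kind, in the IAO basis, at B3LYP-D3(BJ)/def2-SVP. On that measure, the two members are about the same in the share of its change in bond order that C6-C2 has made and the share of its change in bond order that C9-O3 has made, all at the transition state. For the position on the path, the transition state is central in both members.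

At the product end of the step, the reaction energy in electronic energy between the separate, relaxed molecules of the two sides at ωB97M-V/def2-TZVP//B3LYP-D3(BJ)/def2-SVP in the gas phase for the nitro member, -25.9 kcal/mol, is lower than that for the hydrogen member, -24.1 kcal/mol. For comparison, the barrier in electronic energy above the separated molecules at B3LYP-D3(BJ)/def2-SVP in the gas phase for the nitro member, 26.6 kcal/mol, is higher than that for the hydrogen member, 24.4 kcal/mol.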